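Exam question: follow the step `C[C:1](=[CH2:3])[CH-:8][N+:7]#[C:2]c1ccccc1Cl>>C[C:1]1=[CH:8][N:7]=[C:2](c2ccccc2Cl)[CH2:3]1` along its path from the reactant end to the product end, and state the barrier.

The bond to be made is C2-C3, and no bond is drawn as broken. In the reactant the five atoms C3, C1, C8, N7 and C2 form an open chain. C3 is a terminal methylene carbon joined by a double bond to C1. C1 also carries the methyl group and is joined by a single bond to C8. C8 bears one hydrogen and a formal negative charge, N7 bears a formal positive charge, and a triple bond joins N7 to C2, which carries the chlorophenyl group. C2 and C3 are the two ends of that chain, so a bond between them closes a ring. The drawn product has a five-membered ring and carries no formal charges. In the drawing, C1-C3 drops to a single bond, C8-C1 rises to a double bond, and C2-N7 goes from a triple to a double bond. As drawn, from left to right, this step is a 1,5-electrocyclisation of a C-vinyl nitrile ylide.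

For what comes next, energies are given in electronic energy at B3LYP-D3(BJ)/def2-SVP in the gas phase, unless something else is named, and a barrier is counted from the minimum at the reactant end of the path. In the same way, the bond orders are of Wiberg's kind, in the IAO basis.

The two atoms to look at along the path are C2 and C3, the ends of the chain, and 25% into the stretch of the path in which the bonds change, the electronic energy at B3LYP-D3(BJ)/def2-SVP in the gas phase stands at 11.6 kcal/mol above the minimum at the reactant end of the path; C2-C3 is 2.52 Å long (bond order 0.25).

Where does the transition state lie? 32% of the stretch of the path in which the bonds change lies before the transition state.

How high does the path stand there? The calculation gives an 11.8 kcal/mol barrier in electronic energy above the minimum at the reactant end of the path at B3LYP-D3(BJ)/def2-SVP in the gas phase. Beside it stands a 9.1 kcal/mol barrier in electronic energy above the minimum at the reactant end of the path at ωB97M-V/def2-TZVP//B3LYP-D3(BJ)/def2-SVP in the gas phase.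

How far has the bond change come at the transition state? Judged by how far the bond change has come at the transition state, 25% (under 40% early, over 60% late), the transition state is early; the per cent of the stretch says where it lies on the way, which is another measure. For the path as a whole, along the path the bonds change in one stage.

By which point of the stretch has C2-C3 made half of its change? C2-C3 has made half of its change by 50% of the stretch of the path in which the bonds change.

Back at C2-C3, the new bond of the ring, 97% into the stretch of the path in which the bonds change, the electronic energy at B3LYP-D3(BJ)/def2-SVP in the gas phase stands at 27.7 kcal/mol below the minimum at the reactant end of the path; C2-C3 is 1.67 Å long (bond order 0.95). At 97% of that stretch the path is not yet at its end: the energy there lies 15.8 kcal/mol above the minimum at the product end of the path. The step has a reaction energy of -43.5 kcal/mol in electronic energy between the minima at the two ends of the path at B3LYP-D3(BJ)/def2-SVP in the gas phase. On the same geometries the more reliable ωB97M-V/def2-TZVP gives this step a reaction energy of -51.2 kcal/mol.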